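Note to self, starting with the groups at the reacting atoms, read straight off the reaction as drawn: `CCC[C:5]#[N+:2][N-:8][C:6](C)=[CH2:1]>>CCC[C:5]1=[N:2][N:8]=[C:6](C)[CH2:1]1`. C5 carries an unbranched propyl chain and no hydrogen. C6 carries a methyl group. C1 is a bare methylene end, joined in the reactant to C6 alone, with its two hydrogens and nothing else on it. N2 and N8 sit between C5 and C6 and carry no substituent at all. So the propyl group stands on one end of the reacting chain, the methyl group stands right next to the other end, and the two nitrogens in the middle are bare.

The reactant is an open chain. C5 is triple-bonded to N2, N2 bears a formal plus charge, N8 bears a formal minus charge, N8 is singly bonded to C6, and C6 is double-bonded to C1. The product has no formal charges as drawn and holds a five-membered ring with two adjacent nitrogens in it.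

As drawn, from left to right, this step is a 1,5-electrocyclisation of an N-vinyl nitrile imine.

Now the bonds, one at a time. One bond forms: C5-C1, between the two ends of the chain C5, N2, N8, C6, C1, and that closure makes the ring. Nothing breaks as drawn; every bond of the reactant is still there in the product, some with another drawn order. N8-C6 rises to a double bond. C6-C1 drops to a single bond. C5-N2 is drawn triple in the reactant and double in the product. N8-N2 is drawn single in both structures. The formal charges on N2 and N8 are gone in the product. C5 goes from two neighbours to three, with C1 as the new one. C1 goes from one neighbouring heavy atom to two, and in the product it is the methylene of the ring, flanked by C5 with its propyl group and C6 with its methyl group. Both of these groups stay on the same carbons from end to end. The bond to track along the path is C5-C1.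

Energies are electronic, at B3LYP-D3(BJ)/def2-SVP in the gas phase, counted from the minimum at the reactant end of the path; how far a bond has come means the share made of its change in Wiberg bond order between the path's two ends. 17.5 kcal/mol up to the saddle point, -38.9 kcal/mol from end to end of the path. The saddle point has C5-C1 at 2.40 Å (bond order 0.33). There the forming bond has come 26% of its way; in its class, 108 steps computed alike, the median is 26% and eight of ten lie between 25% and 28%: this step lies at that median. Up to a reaction energy of -39.9 kcal/mol, their median, these steps make up the more downhill half, with saddle points at a median of 26%; the other half at 27%: within a point of each other: in this class the two halves do not part; this step is of the less downhill half. Beside two other classes computed alike, from the most downhill on, each with its median reaction energy and the median of how far the bonds have come at its saddle points: this step's class, 108 steps: -39.9 kcal/mol, 26%; a 6 pi electrocyclic ring closure, 176 steps: -22.7 kcal/mol, 40%; a [3,3]-sigmatropic shift of an allylic azide (Winstein rearrangement), 72 steps: +3.5 kcal/mol, 52%. In this step's class the bonds have come within 2 points of the class's median in eight of ten or more of the steps: so much to allow for on a next step of the class. With the geometries unchanged, a better level, ωB97M-V/def2-TZVP, gives this step a reaction energy of -49.5 kcal/mol. At ωB97M-V/def2-TZVP the median reaction energy for this step's class would be about -51 kcal/mol in place of -39.9 kcal/mol.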